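Read across `C[C@H](Cc1ccccc1)[c:5]1[n:4][s:1][c:9](=O)[o:2]1>>C[C@H](Cc1ccccc1)[C:5]#[N+:4][S-:1].O=[C:9]=[O:2]`, two bonds have to break, C5-O2 and S1-C9, and none forms between atoms that were apart. The ring on the left has five atoms, and the side chain with the phenyl group stands outside it. Both bonds to be broken lie in that ring. C9 departs with O2 and its carbonyl oxygen, while C5, N4 and S1 stay joined to the side chain. On the right, C5-N4 is drawn as a triple bond, N4 bears a positive formal charge and S1 a negative one. C9-O2 is drawn as a double bond. The step drawn here, read from left to right, is a loss of carbon dioxide from a 1,3,4-oxathiazol-2-one to a nitrile sulfide.

How high is the saddle point between these two ends? How far does the quoted number move with the kind of energy, and from which point does the count begin? This discussion stays with the one saddle point and with those questions.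

For the values that follow, barriers are counted from the reactant at its lowest located minimum; unless something else is named they are given in electronic energy, in the gas phase, at ωB97M-V/def2-TZVP//B3LYP-D3(BJ)/def2-SVP. On that footing the calculation places before the step a 40.0 kcal/mol barrier in electronic energy above the reactant at its lowest located minimum at ωB97M-V/def2-TZVP//B3LYP-D3(BJ)/def2-SVP in the gas phase. With zero-point energy included, the step carries a 37.9 kcal/mol barrier in electronic energy with zero-point energy above the reactant at its lowest located minimum at ωB97M-V/def2-TZVP//B3LYP-D3(BJ)/def2-SVP in the gas phase. Taken as enthalpy, the same saddle point presents a 38.4 kcal/mol barrier in enthalpy above the reactant at its lowest located minimum at ωB97M-V/def2-TZVP//B3LYP-D3(BJ)/def2-SVP in the gas phase. The harmonic free energy brings a 37.4 kcal/mol barrier in free energy (harmonic, 1 atm) above the reactant at its lowest located minimum at ωB97M-V/def2-TZVP//B3LYP-D3(BJ)/def2-SVP in the gas phase. At the level of the geometry, going from electronic energy to free energy (harmonic, 1 atm) at B3LYP-D3(BJ)/def2-SVP in the gas phase lowers the barrier, counted from the reactant at its lowest located minimum, by 2.6 kcal/mol.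

The treatment of low modes after Grimme gives each vibration an entropy between that of a harmonic oscillator and that of a free rotor, the softer the vibration the closer to the rotor, while zero-point energy and enthalpy stay harmonic. With that treatment the calculation has a 37.4 kcal/mol barrier in free energy (low modes after Grimme, 1 atm) above the reactant at its lowest located minimum at ωB97M-V/def2-TZVP//B3LYP-D3(BJ)/def2-SVP in the gas phase. A change of standard state completes the series. The harmonic treatment then gives a 37.4 kcal/mol barrier in free energy (harmonic, 1 M) above the reactant at its lowest located minimum at ωB97M-V/def2-TZVP//B3LYP-D3(BJ)/def2-SVP in the gas phase. The treatment after Grimme gives a 37.4 kcal/mol barrier in free energy (low modes after Grimme, 1 M) above the reactant at its lowest located minimum at ωB97M-V/def2-TZVP//B3LYP-D3(BJ)/def2-SVP in the gas phase.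

Only one molecule stands on the left, so no complex of two partners enters the count. The path does have a minimum at its reactant end, a starting point of its own, and the count from there comes to a 39.4 kcal/mol barrier in electronic energy above the minimum at the reactant end of the path at ωB97M-V/def2-TZVP//B3LYP-D3(BJ)/def2-SVP in the gas phase.

Where does the step lead? The geometry level gives a reaction energy of 7.4 kcal/mol in electronic energy between the minima at the two ends of the path at B3LYP-D3(BJ)/def2-SVP in the gas phase. The step has a reaction energy of 15.3 kcal/mol in electronic energy between the minima at the two ends of the path at ωB97M-V/def2-TZVP//B3LYP-D3(BJ)/def2-SVP in the gas phase.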